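How high is the barrier of the step that turns `CC[C:3](=[O:7])/[C:6](F)=[C:8](/C)[O:9][SiH:4](C)C` into `CC/C(O[SiH](C)C)=C(\F)C(C)=O`, and which numbers can stand for that barrier?

C3 carries an ethyl group and is double-bonded to O7. Its neighbour C6 carries a fluorine atom and is double-bonded to C8, which carries a methyl group and O9. O9 is bonded to the silicon atom Si4, and Si4 bears one hydrogen and two methyl groups. O7 has no bond to silicon in the reactant. As drawn, from left to right, this step is a 1,5-shift of a silyl group between the two oxygens of a silyl enol ether of a 1,3-dicarbonyl compound. Between the two drawn structures, O7-Si4 forms and O9-Si4 breaks. In the same step C3-C6 rises to a double bond, C8-O9 rises to a double bond, O7-C3 drops to a single bond and C6-C8 drops to a single bond. The fluorine atom, the ethyl group and the methyl group stay on their carbons in the product.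

How high is the saddle point that links the two structures? And how does that number move as one kind of energy gives way to the next?

Unless something else is named, an energy here is an electronic energy at ωB97M-V/def2-TZVP on geometries from B3LYP-D3(BJ)/def2-SVP in the gas phase, and a barrier is counted from the reactant at its lowest located minimum. The step faces a 9.8 kcal/mol barrier in electronic energy above the reactant at its lowest located minimum at ωB97M-V/def2-TZVP//B3LYP-D3(BJ)/def2-SVP in the gas phase.

Zero-point energy is the vibrational energy that a molecule keeps even in its lowest vibrational state. Including it leaves the step with a 9.7 kcal/mol barrier in electronic energy with zero-point energy above the reactant at its lowest located minimum at ωB97M-V/def2-TZVP//B3LYP-D3(BJ)/def2-SVP in the gas phase. Going from electronic energy to electronic energy with zero-point energy at B3LYP-D3(BJ)/def2-SVP in the gas phase moves the barrier, counted from the reactant at its lowest located minimum, by 0.1 kcal/mol, which counts as about the same.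

What does the step look like in enthalpy? The calculation places before it a 9.1 kcal/mol barrier in enthalpy above the reactant at its lowest located minimum at ωB97M-V/def2-TZVP//B3LYP-D3(BJ)/def2-SVP in the gas phase. Going from electronic energy to enthalpy at B3LYP-D3(BJ)/def2-SVP in the gas phase moves the barrier, counted from the reactant at its lowest located minimum, by 0.7 kcal/mol, which counts as about the same.

Free energy comes next, and the harmonic treatment gives the step a 10.4 kcal/mol barrier in free energy (harmonic, 1 atm) above the reactant at its lowest located minimum at ωB97M-V/def2-TZVP//B3LYP-D3(BJ)/def2-SVP in the gas phase. Going from electronic energy to free energy (harmonic, 1 atm) at B3LYP-D3(BJ)/def2-SVP in the gas phase moves the barrier, counted from the reactant at its lowest located minimum, by 0.6 kcal/mol, which counts as about the same.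

What happens when the low modes are treated differently? That treatment gives the step a 10.3 kcal/mol barrier in free energy (low modes after Grimme, 1 atm) above the reactant at its lowest located minimum at ωB97M-V/def2-TZVP//B3LYP-D3(BJ)/def2-SVP in the gas phase. Going from electronic energy to free energy (low modes after Grimme, 1 atm) at B3LYP-D3(BJ)/def2-SVP in the gas phase moves the barrier, counted from the reactant at its lowest located minimum, by 0.5 kcal/mol, which counts as about the same.

The last item is the standard state. With the harmonic treatment the step shows a 10.4 kcal/mol barrier in free energy (harmonic, 1 M) above the reactant at its lowest located minimum at ωB97M-V/def2-TZVP//B3LYP-D3(BJ)/def2-SVP in the gas phase. With the other treatment of the low modes the calculation arrives at a 10.3 kcal/mol barrier in free energy (low modes after Grimme, 1 M) above the reactant at its lowest located minimum at ωB97M-V/def2-TZVP//B3LYP-D3(BJ)/def2-SVP in the gas phase.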